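`C=[CH:5][O:2][C:7](C)=O`

Which bonds change when the vinyl ester of acetic acid splits into two molecules, and what margin belongs on the barrier of a further step of this sort?

The ring of four reacting atoms at the saddle point, C5, H5, C7 and O2, belongs to the reaction `C=[CH:5][O:2][C:7](C)=O>>C[CH:7]=O.C=[C:5]=[O:2]`. A carbon-hydrogen bond forms, a carbon-hydrogen bond breaks, a carbon-oxygen bond breaks and a carbon-oxygen single bond becomes a double bond: this step and the other members of its class, steps that start from one molecule, taken from two public data sets and computed anew, share this pattern of bonds. The sorting looks at the changing bonds and at which of them share an atom, at nothing beyond in the molecule; the members hold up to 9 non-hydrogen atoms.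

The reactant, `C=[CH:5][O:2][C:7](C)=O`, is the ester of acetic acid with vinyl alcohol, and in it O2 links the acyl carbon C7 to the vinyl carbon C5. Besides O2, C5 bears H5 and a double bond to a methylene end. Besides O2, C7 bears a methyl group and a carbonyl oxygen, and it holds no hydrogen in the reactant. H5 changes partner within the molecule: C5-H5 breaks and C7-H5 forms. C7-O2 breaks, and that separates the molecule into two fragments, while C5-O2 rises to a double bond. The products are acetaldehyde, `C[CH:7]=O`, in which C7 now bears the former H5 as its aldehyde hydrogen, and ketene, `C=[C:5]=[O:2]`, in which C5 now bears a double bond on each side and no hydrogen.

The two barriers are taken from the minimum at the reactant end of the path; one level serves throughout, B3LYP-D3(BJ)/def2-SVP, for geometries and harmonic frequencies too; free energies are for an ideal gas at 1 atm, 298.15 K; in this class one molecule passes through the saddle point. To the electronic barrier are added the changes in zero-point energy and thermal enthalpy and the entropy term, which is minus the temperature times the change in entropy. In free energy the barrier of this step reads 69.6 kcal/mol, in electronic energy 73.1 kcal/mol: they differ by the correction, -3.5 kcal/mol. The class is counted over 63 steps: their median correction is -4.1 kcal/mol, and four in five of them fall between -5.7 kcal/mol and -2.8 kcal/mol; the step told here lies inside that range. An estimate for a further step of the class: its electronic barrier with 4.1 kcal/mol taken off, give or take 1.6 kcal/mol; at least four counted steps in five bear that out. Here: 69.0 kcal/mol with the median correction, 69.6 kcal/mol by the calculation: 0.6 kcal/mol apart, inside the margin.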